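`[CH3:6][OH:3].CC(C)(c1ccccn1)[CH:9]=[O:5]>>[CH2:6]=[O:3].CC(C)(c1ccccn1)[CH2:9][OH:5]`

`[CH3:6][OH:3].CC(C)(c1ccccc1F)[CH:9]=[O:5]>>[CH2:6]=[O:3].CC(C)(c1ccccc1F)[CH2:9][OH:5]`

Each of the two reactions drawn here, read from left to right, is an uncatalysed transfer of two hydrogens from an alcohol to a carbonyl group.

Both the 2-pyridyl member and the 2-fluorophenyl member start from the same alcohol, methanol, whose carbon C6 carries the hydrogen H6 and whose oxygen O3 carries the hydrogen H3. The partner in both is an aldehyde with the carbonyl carbon C9 and the carbonyl oxygen O5. In both reactions, two bonds form and two break. The H6-C6 bond breaks and the H6-C9 bond forms, and the O3-H3 bond breaks and the H3-O5 bond forms. C6-O3 rises to a double bond, and C9-O5 drops to a single bond. C9 is attached to a saturated carbon that bears two methyl groups and one ring, and that ring is the one group that is changed. In the 2-pyridyl member it is a pyridine ring, joined through the carbon next to the ring nitrogen. In the 2-fluorophenyl member it is a benzene ring with fluorine on the carbon next to the point of attachment. The ring stands on the atom next to C9, and none of its own atoms gains or loses a bond. The products are formaldehyde, with C6 doubly bonded to O3, and in each member a primary alcohol in which C9 carries the former H6 and O5 carries the former H3.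

One set of geometries, from B3LYP-D3(BJ)/def2-SVP, serves both levels; a barrier means, for both members, the height above the separated molecules; a gap is called only where it is larger than 1.0 kcal/mol; the kind of energy and the medium stay the same throughout: electronic energy, in the gas phase. At M06-2X/def2-TZVP the calculation gives 27.4 kcal/mol for the 2-pyridyl member and 29.8 kcal/mol for the 2-fluorophenyl member: the 2-pyridyl member has the lower barrier, by 2.4 kcal/mol. At ωB97M-V/def2-TZVP, the 2-pyridyl member has a barrier of 28.7 kcal/mol and the 2-fluorophenyl member one of 30.9 kcal/mol: the two lie 2.2 kcal/mol apart, and the 2-pyridyl member has the lower barrier. The barriers move by +1.3 kcal/mol for the 2-pyridyl member and by +1.1 kcal/mol for the 2-fluorophenyl member between M06-2X/def2-TZVP and ωB97M-V/def2-TZVP; taken as the 2-fluorophenyl member's barrier less the 2-pyridyl member's, the gap is +2.4 kcal/mol at M06-2X/def2-TZVP and +2.2 kcal/mol at ωB97M-V/def2-TZVP, a move of 0.2 kcal/mol. Across 250 counted pairs of 226 reactions in this class, by size, the median move is 1.3 kcal/mol for a barrier and 0.2 kcal/mol for a gap, and eight gaps of ten move by 0.3 kcal/mol or less; where the gap is called at M06-2X/def2-TZVP, in 124 pairs, the order holds at ωB97M-V/def2-TZVP in 112, turns in none and is too close to call in 12; this pair is among those counted. When a further pair of the class is taken up, what the gap is at M06-2X/def2-TZVP serves as the estimate at ωB97M-V/def2-TZVP, and eight of ten stay within 0.3 kcal/mol of that; the barriers themselves move at least twice as far: 1.3 kcal/mol in the median against 0.2 kcal/mol; none of these numbers says how accurate either level is. With 0.2 kcal/mol, the move of this pair's gap lies within the allowance of 0.3 kcal/mol; the 2-pyridyl member has the lower barrier at M06-2X/def2-TZVP and at ωB97M-V/def2-TZVP alike: the order holds.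

How often such an estimate holds was counted on some computed cases of the class; for further cases it may hold less often.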